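Bonds to make: in `Br[C:2]([CH:7]=[CH2:5])=[CH2:6].C[C:3](C1CC1)=[S:4]>>C[C@@:3]1(C2CC2)[CH2:6][C:2](Br)=[CH:7][CH2:5][S:4]1`, C6-C3 and C5-S4 form. No bond breaks outright; C3-S4 drops to a single bond, C6-C2 and C7-C5 drop to single bonds, and C2-C7 rises to a double bond. Note for later: that is only one way of joining these two molecules.

Look at them separately. The diene `[CH2:5]=[CH:7][C:2](=[CH2:6])Br` carries the bromine on C2, with C6 as the methylene end next to it and C5 as the methylene end on C7. In `C[C:3](=[S:4])C1CC1`, C3 bears a methyl and a cyclopropyl group and is double-bonded to S4.

The sulfur can go to either methylene end. With S4 on C5, the product side is `C[C@@:3]1(C2CC2)[CH2:6][C:2](Br)=[CH:7][CH2:5][S:4]1`. With S4 on C6, the product side is `C[C@:3]1(C2CC2)[CH2:5][CH:7]=[C:2](Br)[CH2:6][S:4]1`: here C5-C3 and C6-S4 form, C3-S4, C5-C7 and C2-C6 drop to single bonds, and C7-C2 rises to a double bond. Either way a ring of six atoms closes, made of C3, S4 and the four diene carbons. Each orientation also comes as endo and as exo, with the cyclopropyl group as the reference for those two words. Four paths, then: exo sulfur opposite inner substituent, endo sulfur near inner substituent, endo sulfur opposite inner substituent, exo sulfur near inner substituent. Sulfur opposite means S4 on C5, and sulfur near means S4 on C6.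

Open questions. How far have the new bonds come at each transition state? What barrier does each path have? Can a single path be named from those barriers?

Take the bonds path by path. Bond orders are Wiberg bond orders in the IAO basis, at B3LYP-D3(BJ)/def2-SVP. For the exo path with S4 on C5, the optimised structure has this: C6-C3 has covered 36% of the way to its product bond order at the transition state of the exo sulfur opposite inner substituent path, and C5-S4 has covered 34% of the way to its product bond order. Switching to S4 on C6 in the endo form, C5-C3 has covered 35% of the way to its product bond order at the transition state of the endo sulfur near inner substituent path, and C6-S4 has covered 37% of the way to its product bond order. Back to C6-C3 and C5-S4 for the endo form with S4 on C5: C6-C3 has covered 36% of the way to its product bond order at the transition state of the endo sulfur opposite inner substituent path, and C5-S4 has covered 33% of the way to its product bond order. Then C5-C3 and C6-S4 again, in the exo form: C5-C3 has covered 35% of the way to its product bond order at the transition state of the exo sulfur near inner substituent path, and C6-S4 has covered 36% of the way to its product bond order.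

Now the heights. Unless something else is named, an energy here is an electronic energy at ωB97M-V/def2-TZVP on geometries from B3LYP-D3(BJ)/def2-SVP in the gas phase and a barrier is counted from the separated molecules. Computed for all four, in rising order of the barrier in electronic energy above the separated molecules at ωB97M-V/def2-TZVP//B3LYP-D3(BJ)/def2-SVP in the gas phase: the exo sulfur opposite inner substituent path, 14.8 kcal/mol, and the endo sulfur opposite inner substituent path, 14.9 kcal/mol, and the endo sulfur near inner substituent path, 15.3 kcal/mol, and the exo sulfur near inner substituent path, 15.8 kcal/mol, about the same. Put the two sulfur-opposite paths beside each other: the barrier in electronic energy above the separated molecules at ωB97M-V/def2-TZVP//B3LYP-D3(BJ)/def2-SVP in the gas phase of the exo sulfur opposite inner substituent path and that of the endo sulfur opposite inner substituent path lie 0.1 kcal/mol apart, which counts as about the same. The exo sulfur opposite inner substituent path and the endo sulfur opposite inner substituent path lie too close to name a winner. Now the endo path with S4 on C6 against the exo path with S4 on C5: the barrier in electronic energy above the separated molecules at ωB97M-V/def2-TZVP//B3LYP-D3(BJ)/def2-SVP in the gas phase of the exo sulfur opposite inner substituent path and that of the endo sulfur near inner substituent path lie 0.5 kcal/mol apart, which counts as about the same.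

What about the transition states themselves? Is one new bond out in front? At the transition state of the exo sulfur opposite inner substituent path, C6-C3 and C5-S4 are about equally far along. At the transition state of the endo sulfur near inner substituent path, C6-S4 and C5-C3 are about equally far along, and at the transition state of the exo sulfur near inner substituent path, C6-S4 and C5-C3 are about equally far along. Each saddle point also has its synchronicity: the calculation has a synchronicity of 0.97 at the transition state of the exo sulfur opposite inner substituent path, a synchronicity of 0.97 at the transition state of the endo sulfur near inner substituent path and a synchronicity of 0.95 at the transition state of the endo sulfur opposite inner substituent path. The remaining path shows a synchronicity of 0.98 at the transition state of the exo sulfur near inner substituent path.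

Where do the saddle points stand along the way? The transition state is early in all four paths.

Finally the products, each against the separated molecules: in rising order of the reaction energy in electronic energy between the separate, relaxed molecules of the two sides at ωB97M-V/def2-TZVP//B3LYP-D3(BJ)/def2-SVP in the gas phase: the endo sulfur opposite inner substituent path, -36.9 kcal/mol, and the exo sulfur opposite inner substituent path, -36.9 kcal/mol, and the endo sulfur near inner substituent path, -36.7 kcal/mol, and the exo sulfur near inner substituent path, -36.7 kcal/mol, about the same.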